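As drawn, the reacting atoms of this step carry a methyl group, a pyridine ring and a sulfonyl group: `C[C@H:5]1[CH:6]=[C:4](c2ccncc2)[CH2:9][S:1]1(=O)=O>>C/[CH:5]=[CH:6]\[C:4](c1ccncc1)=[CH2:9].O=[S:1]=O`. The step drawn here, read from left to right, is a cheletropic loss of sulfur dioxide from a 3-sulfolene to a diene.

The reactant `C[C@H:5]1[CH:6]=[C:4](c2ccncc2)[CH2:9][S:1]1(=O)=O` is a five-membered ring of S1, C5, C6, C4 and C9. S1 is the ring's one heteroatom and bears two oxygen atoms, each doubly bonded; its two ring neighbours are C5 and C9. C5 bears one hydrogen and the methyl group, and it is the one stereocentre of the molecule as drawn. C9 is a methylene carbon with no substituent beyond its two hydrogens. Between these two carbons lies the ring's one carbon-carbon double bond, C6-C4. C6 bears a hydrogen, and C4 bears the pyridine ring, joined through the ring carbon opposite the pyridine nitrogen. No bond of the pyridine ring changes.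

Two bonds break, C5-S1 and C9-S1, and these are the two bonds that hold S1 in the five-membered ring. S1 departs with its two oxygen atoms as `O=S=O`. In the carbon chain left behind, C5-C6 rises to a double bond, C4-C9 rises to a double bond, and C6-C4 drops to a single bond. The product `[CH2:9]=[C:4](/[CH:6]=[CH:5]\C)c1ccncc1` is an open-chain diene: C9 is now a terminal methylene carbon, and C5 is no longer a stereocentre, with its methyl group drawn cis to C4 across the new double bond.

Both barriers are electronic energies in the gas phase, counted from the reactant at its lowest located minimum, on geometries from B3LYP-D3(BJ)/def2-SVP. From B3LYP/def2-SVP to B3LYP-D3(BJ)/def2-SVP this step's barrier goes from 24.3 kcal/mol to 23.7 kcal/mol: by -0.6 kcal/mol. Of its class 477 steps are computed alike: for them that move has a median of 0.0 kcal/mol, and eight of ten lie between -1.0 kcal/mol and +1.1 kcal/mol: this step lies inside that span. The class's median move, 0.0 kcal/mol, is small: what counts on a next step of this class computed alike is the allowance: the barrier at B3LYP/def2-SVP with the median added came within 1.1 kcal/mol of the barrier at B3LYP-D3(BJ)/def2-SVP in eight of ten or more of these steps. Held against this step: the sum, 24.3 kcal/mol, lies 0.6 kcal/mol from the barrier at B3LYP-D3(BJ)/def2-SVP, 23.7 kcal/mol: inside the allowance. On the same geometries the more reliable ωB97M-V/def2-TZVP gives this step a barrier of 38.0 kcal/mol.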